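How high is the barrier when this six-membered ring sheds carbon dioxide, and how far does it differ from one setting to another?

Let us begin with the drawing, because everything else comes from it: `C[C:3]1=[C:9](c2ccoc2)[CH2:8][C:5](=O)[O:1][CH2:7]1>>C[C:3]([C:9](c1ccoc1)=[CH2:8])=[CH2:7].O=[C:5]=[O:1]`. Take the left side atom by atom. C3 carries a methyl group and C9 carries a furan ring, joined through a furan carbon that is not bonded to the furan oxygen. C3 and C9 share the one carbon-carbon double bond of the six-membered ring. Beside C9 stands C8, a methylene group, and beside C3 stands C7, another methylene group. C8 is bonded to C5, the carbonyl carbon of the ester group. C7 is bonded to O1, the ester oxygen in the ring. C5 and O1 are bonded to each other, so the ester group lies inside the ring, and C3, C9, C8, C5, O1 and C7 make up its six atoms.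

Now look at the right side. C5 and O1 appear in carbon dioxide, and the carbonyl oxygen on C5 stays there as the second oxygen of that molecule. What remains is a chain of four carbons, C7, C3, C9 and C8, drawn as a diene with methylene ends at C7 and C8. The methyl group stays on C3 and the furan ring stays on C9, so both stand on the inner carbons of the diene. C7 and C8 keep their two hydrogens each, and no hydrogen moves.

The bookkeeping is then short. C8-C5 breaks and C7-O1 breaks. C8-C9 rises to a double bond, and C3-C7 rises to a double bond. O1-C5 rises to a double bond, and C9-C3 drops to a single bond. All of these changes belong to the same step, and the height of its barrier is the next question.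

Energies are electronic, at B3LYP-D3(BJ)/def2-SVP; the barrier is counted from the minimum at the reactant end of the path; each number in a solvent rests on single points at the gas-phase geometries and is set against the gas phase; 0.5 kcal/mol or less counts as about the same. For this step the calculation arrives at a barrier of 37.0 kcal/mol in the gas phase. For acetonitrile, the conductor-like model lowers the barrier by 3.5 kcal/mol; SMD lowers it by 2.3 kcal/mol. For toluene, the conductor-like model lowers the barrier by 1.8 kcal/mol; SMD lowers it by 0.7 kcal/mol. In the conductor-like model the barrier comes out 1.7 kcal/mol lower in acetonitrile than in toluene. By charge is meant the IAO charge. The labelled atoms are C3, C9, C8, C5, O1 and C7, the ring atoms as drawn, and at them C8-C5 and C7-O1 break, C8-C9, C3-C7 and O1-C5 rise to double bonds, and C9-C3 drops to a single bond. Signs aside, the labelled atoms bear 0.29 e more charge at the transition state than at the reactant end of the path. In every 100 steps computed alike whose labelled atoms bear over 0.10 e more charge, signs aside, at the transition state, acetonitrile in the conductor-like model lowers the barrier in 64, raises it in 16 and leaves it about the same in 20: this step belongs to the 64 with the lower barrier; in SMD acetonitrile lowers this step's barrier.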